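The bonds to be made in `CC(=O)[N-:6]/[N+:5](C)=[N:9]/C1CC1.Cl[C:2]#[CH:7]>>CC(=O)[N:6]1[N:5](C)[N:9](C2CC2)[C:2](Cl)=[CH:7]1` are N9-C2 and N6-C7. As drawn, from left to right, this step is a 1,3-dipolar cycloaddition of an azimine to an alkyne. The left side holds two molecules. The azimine is an open chain of three nitrogens, N6, N5 and N9, with a formal negative charge on N6 and a formal positive charge on N5, which also bears a methyl group. N6 carries an acetyl group, N9 carries a cyclopropyl group, and N9-N5 is drawn as a double bond. The partner is chloroacetylene, whose carbons C2 and C7 are joined by a triple bond, with the chlorine on C2 and the hydrogen on C7. The right side holds one neutral molecule with a five-membered ring of three nitrogens and two carbons. The new N9-C2 bond joins the cyclopropyl-bearing nitrogen to the chlorine-bearing carbon. The new N6-C7 bond joins the acetyl-bearing nitrogen to the hydrogen-bearing carbon. The two formal charges of the azimine are absent from the product. No drawn connection between atoms is broken outright: what is gone is one bond from each of two multiple bonds. N9-N5 drops to a single bond. C2-C7 stands as a double bond on the product side. For both reaction energies the reactant side's energy is taken off the product side's: a difference between the separate, relaxed molecules of the two sides; the geometries, the harmonic frequencies and the energies all come from one level, B3LYP-D3(BJ)/def2-SVP in the gas phase; throughout this class two molecules become one. The correction of this step is +3.8 kcal/mol: its reaction energy is -70.2 kcal/mol in electronic energy and -66.4 kcal/mol with zero-point energy. Zero-point energy is what vibrations hold even at absolute zero; where two molecules join, part of their translation and rotation turns into new vibrations, which add to the product side's zero-point energy. Leaving the class aside and counting all 22,029 computed steps in which two molecules become one, none larger than 28 non-hydrogen atoms, around a median of +4.5 kcal/mol, four in five of the corrections lie from +3.4 kcal/mol to +5.6 kcal/mol; for a step whose class is not counted, that gives: electronic reaction energy plus 4.5 kcal/mol, margin 1.1 kcal/mol. That count is mostly of cycloadditions, though, and a whole class of any kind can lie outside its margin. Among 413 counted steps of this class the median correction is +4.1 kcal/mol; +3.6 kcal/mol to +4.5 kcal/mol holds four in five; this step's own correction lies inside that range. With the class known, add 4.1 kcal/mol to a further step's electronic reaction energy to get the one with zero-point energy, with a margin of 0.5 kcal/mol, that range's farthest reach from its median; the two margins come from how far the corrections scatter; the error of the level itself is in neither. On this step, by the count of molecules alone, -70.2 kcal/mol plus 4.5 kcal/mol gives -65.7 kcal/mol, 0.7 kcal/mol from the computed -66.4 kcal/mol: inside the count's margin of 1.1 kcal/mol. By the class's rule the estimate is -70.2 kcal/mol plus 4.1 kcal/mol, or -66.1 kcal/mol: a gap of 0.3 kcal/mol to the computed -66.4 kcal/mol, inside that rule's margin of 0.5 kcal/mol; the nearer estimate is the class's.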